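Which bonds have to be made and broken between the labelled atoms here, and what happens at each of them: `COc1ccc([C:1]#[N+:7][C-:9](C)[C:4](C)=[O:2])cc1>>COc1ccc(-[c:1]2[n:7][c:9](C)[c:4](C)[o:2]2)cc1`?

The step drawn here, read from left to right, is a ring closure of a C-acyl nitrile ylide to an oxazole.

The bond to be made is C1-O2, and the drawing breaks no bond outright; three other bonds change their drawn order. Let us take it slowly and read the reactant as an open chain, from C1 through N7, C9 and C4 to O2. C1 bears a para-methoxyphenyl ring and has a triple bond to N7. N7 carries the formal positive charge, and its two neighbours are C1 and C9. C9 carries the formal negative charge and bears a methyl group, and its other neighbour is C4. C4 is a carbonyl carbon with a methyl group of its own and a double bond to O2. O2 has no other neighbour.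

The two ends of this chain are C1 and O2, so joining them closes a five-membered ring. C1-N7 loses its triple bond and is drawn as a double bond. C4-O2 drops to a single bond. C9-C4 rises to a double bond. These are the bonds of the ring as a Kekulé drawing of the product sets them out. In the product, C1 stands between O2 and N7 and bears the aryl ring, O2 is the ring oxygen, and N7 is the ring nitrogen with no formal charge. C9 and C4 are ring carbons with one methyl group each, and C9 has no formal charge.

Both barriers start from the reactant at its lowest located minimum; B3LYP-D3(BJ)/def2-SVP is the level of geometries, harmonic frequencies and energies alike; the gas is ideal, 1 atm, 298.15 K; in this class one molecule passes through the saddle point. To the electronic barrier are added the changes in zero-point energy and thermal enthalpy and the entropy term, which is minus the temperature times the change in entropy. In free energy the barrier of this step reads 1.2 kcal/mol, in electronic energy 1.6 kcal/mol: they differ by the correction, -0.4 kcal/mol. 54 steps of the class are counted: their median correction is +0.9 kcal/mol, and four of five run from 0.0 kcal/mol to +1.6 kcal/mol; this step's correction lies under that range. With 0.9 kcal/mol added, the electronic barrier met the barrier in free energy within 0.9 kcal/mol in at least four of five counted steps; the same serves for a further step of the class. 1.6 kcal/mol plus 0.9 kcal/mol makes 2.5 kcal/mol; computed: 1.2 kcal/mol; the gap, 1.3 kcal/mol, lies outside the margin.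

How often such an estimate holds was counted on some computed cases of the class; for further cases it may hold less often.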